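In the five-membered ring of the nitrone `[O-:7][N+:9]1=[CH:1]CCC1`, N9 carries O7 and is double-bonded to C1. N9 bears the formal positive charge and O7 the formal negative one, while C1 holds one hydrogen and is attached to a ring methylene. The alkyne `[CH:3]#[C:5]CCOC` is terminal: C3 bears a hydrogen, and C5 bears a chain of two methylene groups ending in a methoxy group. The reaction as drawn is `C1C[N+:9]([O-:7])=[CH:1]C1.COCC[C:5]#[CH:3]>>COCC[C:5]1=[CH:3][C@@H:1]2CCC[N:9]2[O:7]1`.

As drawn, from left to right, this step is a 1,3-dipolar cycloaddition of a nitrone to an alkyne.

Read from the labels, C1-C3 forms and O7-C5 forms, so the two ends of the nitrone unit close onto the two alkyne carbons. C1-N9 drops to a single bond, and C3-C5 is drawn double in the product. That product has a new five-membered ring of N9, O7, C5, C3 and C1, fused to the original ring through C1 and N9. The saddle point and the minima on both sides were optimised at B3LYP-D3(BJ)/def2-SVP; every other level is a single point on those geometries. How high is the barrier to this step at each level, and what reaction energy does each level give? What follows is electronic energy at B3LYP-D3(BJ)/def2-SVP in the gas phase, with each barrier counted from the separated molecules, wherever nothing else is named.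

The geometry's own level has a barrier that comes to 7.3 kcal/mol in electronic energy above the separated molecules at B3LYP-D3(BJ)/def2-SVP in the gas phase. The first single point yields a barrier that comes to 14.5 kcal/mol in electronic energy above the separated molecules at B3LYP/def2-SVP//B3LYP-D3(BJ)/def2-SVP in the gas phase. Next comes a barrier that comes to 12.2 kcal/mol in electronic energy above the separated molecules at M06-2X/6-311+G(d,p)//B3LYP-D3(BJ)/def2-SVP in the gas phase. The remaining single point has a barrier that comes to 10.5 kcal/mol in electronic energy above the separated molecules at PBE0-D3(BJ)/def2-TZVP//B3LYP-D3(BJ)/def2-SVP in the gas phase.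

Now the reaction energies. The geometry's own level has a reaction energy that comes to -51.9 kcal/mol in electronic energy between the separate, relaxed molecules of the two sides at B3LYP-D3(BJ)/def2-SVP in the gas phase. The first single point yields a reaction energy that comes to -44.2 kcal/mol in electronic energy between the separate, relaxed molecules of the two sides at B3LYP/def2-SVP//B3LYP-D3(BJ)/def2-SVP in the gas phase. Next comes a reaction energy that comes to -50.2 kcal/mol in electronic energy between the separate, relaxed molecules of the two sides at M06-2X/6-311+G(d,p)//B3LYP-D3(BJ)/def2-SVP in the gas phase. The remaining single point has a reaction energy that comes to -52.0 kcal/mol in electronic energy between the separate, relaxed molecules of the two sides at PBE0-D3(BJ)/def2-TZVP//B3LYP-D3(BJ)/def2-SVP in the gas phase.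

How far does each barrier lie from that of the geometry's own level? Taking the single points in the same order, with B3LYP-D3(BJ)/def2-SVP as the reference, B3LYP/def2-SVP//B3LYP-D3(BJ)/def2-SVP gives a barrier, counted from the separated molecules, that is 7.2 kcal/mol higher, in electronic energy in the gas phase. For the next one, with B3LYP-D3(BJ)/def2-SVP as the reference, M06-2X/6-311+G(d,p)//B3LYP-D3(BJ)/def2-SVP gives a barrier, counted from the separated molecules, that is 4.9 kcal/mol higher, in electronic energy in the gas phase. Finally, with B3LYP-D3(BJ)/def2-SVP as the reference, PBE0-D3(BJ)/def2-TZVP//B3LYP-D3(BJ)/def2-SVP gives a barrier, counted from the separated molecules, that is 3.2 kcal/mol higher, in electronic energy in the gas phase.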